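A: The problem as set. Take `[H]/N=[C:5](\C)[O:3][C:2](N)=[CH2:7]>>[H]/N=[C:5](\C)[CH2:7][C:2](N)=[O:3]`, in which the reactant `[H]/N=C(\C)OC(=C)N` gives the single product `[H]/N=C(\C)CC(N)=O`. How high is the barrier, and what is the reaction energy? The convention of the answer is this: the level is B3LYP-D3/TZVP in the gas phase and the energies are given in electronic energy, unless something else is named; a barrier is counted from the reactant as the data set optimised it on its own. The saddle point and the energies, at B3LYP-D3/TZVP, come from the RGD1 data set, which assigned the saddle point to this reaction with a trained classifier and reports no path followed from it at a DFT level; ours, on the data set's geometries, are the bond orders and charges, at B3LYP-D3(BJ)/def2-SVP. The data set lists this step in the opposite direction: the side told here as the reactant is the one that it lists as the product, and the barrier told here is counted from the data set's own energies of the saddle point and of that side.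

B: Begin with the drawings. Which bonds change?

A: In the reactant O3 links C5 and C2, and C2 carries an amino group and the double bond to the methylene carbon C7. In the product C5 is bonded to C7, and O3 is the oxygen of a carbonyl group on C2. So C5-O3 breaks and C7-C5 forms. C7-C2 drops to a single bond and C2-O3 rises to a double bond.

B: Then the imine carbon with its methyl group changes partner, from oxygen to carbon. What does the saddle point look like?

A: The reacting atoms are C5, O3, C2 and C7, which makes a ring of four atoms.

B: What would one say about the height from the structures alone?

A: The forecaster reasoned that a four-centre shift is costly because the migrating carbon has to keep overlap with both termini in a tight geometry. It thought that the amino group makes C7 a nucleophile and that the imine nitrogen makes C5 an electrophile. The forecaster concluded that this polarisation should bring the barrier down but could not remove the cost of the small ring.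

B: And what does the calculation give?

A: The calculation gives a barrier in electronic energy at B3LYP-D3/TZVP in the gas phase (above the reactant as the data set optimised it on its own) that comes to 45.1 kcal/mol. On the height: the blind forecast of 42.0 kcal/mol for the barrier in electronic energy at B3LYP-D3/TZVP in the gas phase (above the reactant as the data set optimised it on its own) was 3.1 kcal/mol too low.

B: Next the energy of the product side. What did the drawings suggest?

A: The forecaster reasoned that the product should lie below the reactant, since an amide group stands in place of an enol-type oxygen and an imidate.

B: The number?

A: The calculation gives a reaction energy of -27.1 kcal/mol in electronic energy at B3LYP-D3/TZVP in the gas phase (between the molecules of the two sides, each as the data set optimised it on its own). For the way back it gives a reverse barrier of 72.2 kcal/mol in electronic energy at B3LYP-D3/TZVP in the gas phase (above the product as the data set optimised it on its own).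

B: How did that view of the energies shape the two distances in the forecast?

A: The forecaster argued that a step releasing so much energy should have an early transition state. It expected the breaking carbon-oxygen bond to be only somewhat lengthened and the forming carbon-carbon bond to be still long.

B: Then the geometry of the ring.

A: The saddle point shows C5-O3 at 1.72 Å and C7-C5 at 2.04 Å at the transition state. On the breaking bond: the forecast of 1.95 Å for C5-O3 was 0.23 Å too long. On the forming bond: the forecast of 2.05 Å for C7-C5 was 0.01 Å too long, which counts as a hit.

B: Lengths are one gauge. How far has each bond changed in bond order? Say what you mean by the term.

A: A word on terms: by bond order is meant the Wiberg bond order in the IAO basis, by charge the IAO charge, at B3LYP-D3(BJ)/def2-SVP on the data set's geometries. The two bonds to C5 show a bond order of 0.52 for C5-O3 at the transition state and a bond order of 0.45 for C7-C5. As shares of the change: C5-O3 stands at 50% of its change in bond order, and C7-C5 stands at 45% of its change in bond order. On the position: the two forming and breaking bonds have made 48% of their change in bond order on average, and the transition state is central.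

B: And the two bonds that only change order?

A: The other two sides of the ring show a bond order of 1.21 for C7-C2 at the transition state and a bond order of 1.33 for C2-O3.

B: The forecaster pictured a polar ring. Where does the charge sit among the reacting atoms?

A: The calculation finds C5 with a charge of 0.34 e, C7 with a charge of -0.51 e and O3 with a charge of -0.40 e.

B: Then both questions have their numbers. Close it.

A: In short: a barrier of 45.1 kcal/mol in electronic energy at B3LYP-D3/TZVP in the gas phase (above the reactant as the data set optimised it on its own); a reaction energy of -27.1 kcal/mol in electronic energy at B3LYP-D3/TZVP in the gas phase (between the molecules of the two sides, each as the data set optimised it on its own).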